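In `C=C[C:3]([CH:6]=[CH2:2])=[O:1].C1C[CH:9]=[CH:8]O1>>C=C[C:3]1=[CH:6][CH2:2][C@H:9]2CCO[C@H:8]2[O:1]1`, the groups at the reacting atoms can be read off the structures. The left-hand molecule is divinyl ketone: its carbonyl carbon C3 carries the oxygen O1, a vinyl group made up of the methine carbon C6 and the methylene carbon C2, and a second vinyl group that bears no label. C6 carries one hydrogen atom, and C2 carries two hydrogen atoms and no other substituent. The right-hand molecule is dihydrofuran, a five-membered ring with one oxygen atom and one carbon-carbon double bond, between C9 and C8. C8 is bonded directly to the ring oxygen, and C9 is bonded to a ring methylene group; each of these two alkene carbons also carries one hydrogen atom. The step drawn here, read from left to right, is a hetero-Diels-Alder reaction of a heterodiene with an alkene.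

The heterodiene is the chain O1, C3, C6, C2, and the alkene is the pair C9 and C8. Two bonds form between the two molecules: C2-C9 joins the methylene end of the ketone to the ring carbon C9, and O1-C8 joins the carbonyl oxygen to the ring carbon that bears the ring oxygen. Along the heterodiene, C3-O1 drops to a single bond, C2-C6 drops to a single bond, and C6-C3 rises to a double bond. In the same step, C9-C8 drops to a single bond. The step runs through an endo transition state, in which the reacting atoms form a ring of six atoms.

The product contains a new six-membered ring made up of O1, C3, C6, C2, C9 and C8, and this ring shares C8 and C9 with the intact five-membered ring of the dihydrofuran. C8 now bears two oxygen atoms, O1 and the ring oxygen. C3 keeps the unlabelled vinyl group. The product is drawn with a defined configuration at C9 and at C8, the two new stereocentres.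

Counted from the complex of the two partners, the energies are electronic, at B3LYP-D3(BJ)/def2-SVP in the gas phase; how far a bond has come is measured by the share made of its change in Wiberg bond order from end to end of the path. 16.1 kcal/mol is the barrier, -30.9 kcal/mol the reaction energy. The saddle point has C2-C9 at 2.00 Å (bond order 0.49) and O1-C8 at 2.37 Å (bond order 0.18). 34%: so far, on the mean, the two forming bonds have come at the saddle point; over 165 steps of the class, computed alike, the median is 35%, and the middle eight tenths run from 28% to 42%: this step lies inside that span. Up to a reaction energy of -29.0 kcal/mol, their median, these steps make up the more downhill half, with saddle points at a median of 30%; the other half at 39%: in this class the bonds have come less far at the saddle points of the more downhill steps; this step is of the more downhill half. Three classes computed alike, in the order of their median reaction energies, each with that median and with the median of how far the bonds have come at its saddle points: 67 steps of the kind an allylboration of an aldehyde: -36.4 kcal/mol, 38%; this step's own class, 165 steps: -29.0 kcal/mol, 35%; 128 steps of the kind a loss of dihydrogen from a five-membered ring (a 1,4-elimination across the ring): +10.1 kcal/mol, 47%. In 63 of every 100 steps of this step's class the bond that stands in C2-C9's place is further along at the saddle point than the one in O1-C8's, in 0 the other way round; in 37 the two are level or no call can be made; in this step C2-C9 is the further along. A next step of this step's class has 7 points to allow for around the class's median: eight of ten or more of its steps keep within that; less far the more downhill that next step is.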